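Notes on one dipole and two alkynes, starting from the drawing: `O=C1CC[N+:1](=[CH2:9])[N-:2]1.FC(F)(F)[C:5]#[CH:6]>>O=C1CC[N:1]2[CH2:9][C:5](C(F)(F)F)=[CH:6][N:2]12`. The ring of `[CH2:9]=[N+:1]1CCC(=O)[N-:2]1` has five atoms and holds a carbonyl group. Outside that ring the methylene carbon C9 sits on the cationic N1, and the anionic N2 sits between N1 and the carbonyl carbon. The alkyne `[CH:6]#[C:5]C(F)(F)F` has the trifluoromethyl group on C5 and a hydrogen on C6. In the other member, `[CH:6]#[C:5]Cl`, a chlorine takes that place on C5, and nothing else changes. As drawn, C9-C5 forms, N2-C6 forms, and C9-N1 drops to a single bond. The varied group therefore stands directly on an atom that gains a bond.

The forecaster reasoned that the filled orbital of the dipole would mix with the empty orbital of the alkyne. It thought that anything pulling that empty orbital down and concentrating it on C6 should lower the barrier. The trifluoromethyl group should do both, with no lone pair to push back. The forecaster expected chlorine to withdraw as well, but its lone pairs should partly undo that lowering. The forecaster concluded that the trifluoromethyl member would have the lower barrier. It guessed a size for the gap as well.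

Unless something else is named, an energy here is an electronic energy at ωB97M-V/def2-TZVP on geometries from B3LYP-D3(BJ)/def2-SVP in the gas phase and a barrier is counted from the separated molecules. Barriers now: the blind forecast that the trifluoromethyl member would have the lower barrier holds: the barrier in electronic energy above the separated molecules at ωB97M-V/def2-TZVP//B3LYP-D3(BJ)/def2-SVP in the gas phase for the chloro member, 10.0 kcal/mol, is higher than that for the trifluoromethyl member, 3.7 kcal/mol. As for the width of the gap, the blind forecast of 2.5 kcal/mol for the gap by which the trifluoromethyl member would lie below the other, both barriers taken in electronic energy above the separated molecules at ωB97M-V/def2-TZVP//B3LYP-D3(BJ)/def2-SVP in the gas phase, came out 3.8 kcal/mol too small. Straight from the calculation, the barrier in electronic energy above the separated molecules at ωB97M-V/def2-TZVP//B3LYP-D3(BJ)/def2-SVP in the gas phase of the chloro member lies 6.3 kcal/mol above that of the trifluoromethyl member.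

Now the two transition states, one bond at a time. By bond order is meant the Wiberg bond order in the IAO basis, by charge the IAO charge, at B3LYP-D3(BJ)/def2-SVP. The group stands on C5. The bonds to ask about next are C9-C5, on that carbon, and N2-C6, on the other alkyne carbon. For the trifluoromethyl case the calculation has it that C9-C5 and N2-C6 are about equally far along at the transition state of the trifluoromethyl member. How evenly the two forming bonds move across the pair comes next: the synchronicity at the transition state of the chloro member, 0.86, is smaller than that at the transition state of the trifluoromethyl member, 0.94. For where each saddle point stands on the path, the transition state is early in both members. Then the shared features: the two members are about the same in the mean share of their change in bond order that the two forming bonds have made, the charge on C9, the charge on N2 and the charge on C5, all at the transition state.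

Both products, `O=C1CC[N:1]2[CH2:9][C:5](C(F)(F)F)=[CH:6][N:2]12` and `O=C1CC[N:1]2[CH2:9][C:5](Cl)=[CH:6][N:2]12`, keep the group on C5, now a ring carbon double-bonded to C6. At that end of the path, the reaction energy in electronic energy between the separate, relaxed molecules of the two sides at ωB97M-V/def2-TZVP//B3LYP-D3(BJ)/def2-SVP in the gas phase for the chloro member, -64.2 kcal/mol, is higher than that for the trifluoromethyl member, -66.4 kcal/mol.

Back at the saddle point, one atom is still open: C6, the carbon that bonds to N2 and bears the hydrogen, where the charge on C6 at the transition state of the chloro member, -0.19 e, is more negative than that at the transition state of the trifluoromethyl member, -0.12 e. Does the charge on C6 at the transition state go along with the barrier here?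

In this pair the lower barrier in electronic energy above the separated molecules at ωB97M-V/def2-TZVP//B3LYP-D3(BJ)/def2-SVP in the gas phase goes with the less negative charge on C6 at the transition state.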